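Let us begin with what sits on the reacting atoms, and you can read all of it off the reaction as drawn: `N#C[C:2]1=[C:1](C#N)[C@@:10]2(c3c(F)c(F)c(F)c(F)c3F)[CH:4]=[CH:7][C@@H:11]1[CH2:3][CH2:9]2>>N#C[c:2]1[c:1](C#N)[c:10](-c2c(F)c(F)c(F)c(F)c2F)[cH:4][cH:7][cH:11]1.[CH2:3]=[CH2:9]`. The step drawn here, read from left to right, is a retro-Diels-Alder loss of an alkene from a bicyclooctadiene to an arene. What do you find at the two bridgeheads? C10 carries the pentafluorophenyl group, and C11 carries one hydrogen. Three bridges join these two atoms, and each bridge is two carbons long. What does the first bridge hold? It holds C1 and C2, joined by a double bond, and each of them bears a cyano group; C1 is bonded to C10 and C2 to C11. The second bridge also holds a double bond, between C4 and C7, with one hydrogen on each carbon; C4 is bonded to C10 and C7 to C11. The third bridge is saturated: it consists of two methylene carbons, with C9 bonded to C10 and C3 bonded to C11.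

Which bonds have to change? Two bonds break: C10-C9 breaks and C11-C3 breaks. No bond forms between atoms that stand apart as drawn. The third bridge leaves as a molecule of its own, the alkene `[CH2:3]=[CH2:9]`, and C3-C9 rises to a double bond. What is new in the other product? It is a benzene ring of C1, C2, C11, C7, C4 and C10, in which C10-C1, C10-C4, C2-C11 and C11-C7 gain double-bond character. C10 now bears the pentafluorophenyl group as a ring substituent, next to the cyano group on C1.

Electronic energies in the gas phase, barriers from the reactant at its lowest located minimum; both levels on geometries from B3LYP-D3(BJ)/def2-SVP. Between B3LYP-D3(BJ)/def2-SVP and ωB97M-V/def2-TZVP this step's barrier moves by +7.6 kcal/mol: from 28.6 kcal/mol to 36.2 kcal/mol. In its class, 78 steps computed alike, the same change comes to +6.8 kcal/mol in the median and to between +6.0 kcal/mol and +8.0 kcal/mol in eight of ten: this step lies inside that span. For a next step of this class computed alike: add the class's median to the barrier at B3LYP-D3(BJ)/def2-SVP and allow for 1.2 kcal/mol: so near the sum came to the barrier at ωB97M-V/def2-TZVP in eight of ten or more of these steps. This step's own sum, 35.4 kcal/mol, misses its barrier at ωB97M-V/def2-TZVP by 0.8 kcal/mol: within the allowance.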